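`C[SiH2:4][CH2:8][C@H:1](c1cccc(C#N)c1)[F:2]`

Notes to self: one silane, one saddle point, several levels.

C1 carries the fluorine, one hydrogen and a benzene ring with a cyano group meta to the point of attachment. Next door, C8 is a methylene that links C1 to Si4, and Si4 carries a methyl group and two hydrogens. The step as drawn: `C[SiH2:4][CH2:8][C@H:1](c1cccc(C#N)c1)[F:2]>>C[SiH2:4][F:2].N#Cc1cccc([CH:1]=[CH2:8])c1`.

The step drawn here, read from left to right, is a four-centre beta-elimination of a 2-substituted ethylsilane.

Reading the two sides, Si4-F2 forms, Si4-C8 and C1-F2 break, and C8-C1 rises to a double bond. The fluorine ends up on silicon, and the new alkene stays on the ring.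

The saddle point and the minima on both sides were optimised at B3LYP-D3(BJ)/def2-SVP, and every other level here is a single point on those structures. How high is the barrier at that level? What does each single-point level give for this same saddle point? How far does each of those numbers sit from the one at the geometry's own level?

Here the level is B3LYP-D3(BJ)/def2-SVP in the gas phase, energies are told in electronic energy and a barrier is measured from the reactant at its lowest located minimum, save where something else is named.

The reference figure for this step is a barrier of 33.7 kcal/mol in electronic energy above the reactant at its lowest located minimum at B3LYP-D3(BJ)/def2-SVP in the gas phase. The single points begin with two levels that share a functional and differ in basis set. One of them carries a barrier of 30.5 kcal/mol in electronic energy above the reactant at its lowest located minimum at B3LYP/6-31G(d)//B3LYP-D3(BJ)/def2-SVP in the gas phase. The other carries a barrier of 31.8 kcal/mol in electronic energy above the reactant at its lowest located minimum at B3LYP/def2-SVP//B3LYP-D3(BJ)/def2-SVP in the gas phase. The remaining two levels each have a functional of their own on one common basis set. The first of these brings a barrier of 32.3 kcal/mol in electronic energy above the reactant at its lowest located minimum at PBE0-D3(BJ)/def2-TZVP//B3LYP-D3(BJ)/def2-SVP in the gas phase. The second brings a barrier of 32.1 kcal/mol in electronic energy above the reactant at its lowest located minimum at ωB97M-V/def2-TZVP//B3LYP-D3(BJ)/def2-SVP in the gas phase.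

Now the energy of the whole step, with the products apart, in the same order of levels. The geometry's own level has a reaction energy of -11.4 kcal/mol in electronic energy between the separate, relaxed molecules of the two sides at B3LYP-D3(BJ)/def2-SVP in the gas phase. The single points start with a reaction energy of -21.0 kcal/mol in electronic energy between the separate, relaxed molecules of the two sides at B3LYP/6-31G(d)//B3LYP-D3(BJ)/def2-SVP in the gas phase. Next in line is a reaction energy of -19.3 kcal/mol in electronic energy between the separate, relaxed molecules of the two sides at B3LYP/def2-SVP//B3LYP-D3(BJ)/def2-SVP in the gas phase. The third single point has a reaction energy of -13.9 kcal/mol in electronic energy between the separate, relaxed molecules of the two sides at PBE0-D3(BJ)/def2-TZVP//B3LYP-D3(BJ)/def2-SVP in the gas phase. The fourth has a reaction energy of -16.3 kcal/mol in electronic energy between the separate, relaxed molecules of the two sides at ωB97M-V/def2-TZVP//B3LYP-D3(BJ)/def2-SVP in the gas phase.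

Back to the barrier, and to how far each level sits from the reference figure. Start with the first basis set.

From B3LYP-D3(BJ)/def2-SVP to B3LYP/6-31G(d)//B3LYP-D3(BJ)/def2-SVP the barrier, counted from the reactant at its lowest located minimum, falls by 3.2 kcal/mol (this shift includes the effect of dropping the dispersion correction); both barriers are in electronic energy in the gas phase.

The dispersion term has an entry of its own at the geometry's level.

At B3LYP-D3(BJ)/def2-SVP, in electronic energy, the D3(BJ) dispersion term raises the barrier, counted from the reactant at its lowest located minimum, by 1.9 kcal/mol.

Then the next functional.

From B3LYP-D3(BJ)/def2-SVP to PBE0-D3(BJ)/def2-TZVP//B3LYP-D3(BJ)/def2-SVP the barrier, counted from the reactant at its lowest located minimum, falls by 1.4 kcal/mol; both barriers are in electronic energy in the gas phase.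

Now the final single point.

From B3LYP-D3(BJ)/def2-SVP to ωB97M-V/def2-TZVP//B3LYP-D3(BJ)/def2-SVP the barrier, counted from the reactant at its lowest located minimum, falls by 1.6 kcal/mol; both barriers are in electronic energy in the gas phase.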